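`[CH3:1][CH2:3][CH3:4].[O:2]=[N:9][NH2:6]`

Let us draw the ring of atoms in which the bonds change, and go round it slowly: N9, H1, C1, C3, C4, and back to N9. Five atoms, and that ring belongs to the saddle point alone. The two molecules that enter are `CCC` and `NN=O`; with labels on the reacting atoms they read `[CH3:1][CH2:3][CH3:4]` and `[O:2]=[N:9][NH2:6]`.

What has to happen, as drawn? N9 takes up two new partners. H1-N9 forms, and C4-N9 forms. On the hydrocarbon side, C1-H1 breaks and C3-C4 breaks. That leaves C1 and C3 alone with each other, and C3-C1 rises to a double bond. So the three-carbon chain is taken apart: its methyl group C4 and a hydrogen from the other end, H1, both arrive on the same nitrogen, and what remains leaves as `C=C`. The nitrogen product is `[CH3:4][N@@H+:9]([NH2:6])[O-:2]`, in which N9 carries a formal positive charge and O2 a formal negative one, while N9-O2 drops to a single bond. The amino nitrogen N6 stays where it was, on N9.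

We count four bonds made or broken as drawn, all within one step. How high is the climb to such a saddle point, and where do the products lie against the starting pair? Before any number goes on the board we fix our convention: energies are given in electronic energy at B3LYP-D3(BJ)/def2-SVP in the gas phase, unless something else is named, and a barrier is counted from the separated molecules.

For the climb the calculation gives a 95.5 kcal/mol barrier in electronic energy above the separated molecules at B3LYP-D3(BJ)/def2-SVP in the gas phase. For the other side of the step it gives a reaction energy of 49.4 kcal/mol in electronic energy between the separate, relaxed molecules of the two sides at B3LYP-D3(BJ)/def2-SVP in the gas phase.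

Now we leave every structure as it was optimised and ask what happens to these two numbers when only the level changes. We begin with the same functional stripped of its dispersion term. There the calculation gives a 100.5 kcal/mol barrier in electronic energy above the separated molecules at B3LYP/def2-SVP//B3LYP-D3(BJ)/def2-SVP in the gas phase, and beside it a reaction energy of 49.8 kcal/mol in electronic energy between the separate, relaxed molecules of the two sides at B3LYP/def2-SVP//B3LYP-D3(BJ)/def2-SVP in the gas phase. As for the term itself, at B3LYP-D3(BJ)/def2-SVP, in electronic energy, the D3(BJ) dispersion term lowers the barrier, counted from the separated molecules, by 5.0 kcal/mol.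

Next on the board is another functional, with another basis set. Here the calculation gives a 104.9 kcal/mol barrier in electronic energy above the separated molecules at M06-2X/def2-TZVP//B3LYP-D3(BJ)/def2-SVP in the gas phase. Against our starting level, going from B3LYP-D3(BJ)/def2-SVP to M06-2X/def2-TZVP//B3LYP-D3(BJ)/def2-SVP, in electronic energy in the gas phase, raises the barrier, counted from the separated molecules, by 9.4 kcal/mol. For products against reactants we write a reaction energy of 42.0 kcal/mol in electronic energy between the separate, relaxed molecules of the two sides at M06-2X/def2-TZVP//B3LYP-D3(BJ)/def2-SVP in the gas phase.

One functional remains, with that same basis set. How does the climb come out there? The calculation gives a 106.8 kcal/mol barrier in electronic energy above the separated molecules at ωB97M-V/def2-TZVP//B3LYP-D3(BJ)/def2-SVP in the gas phase. Set against the geometry's own level, going from B3LYP-D3(BJ)/def2-SVP to ωB97M-V/def2-TZVP//B3LYP-D3(BJ)/def2-SVP, in electronic energy in the gas phase, raises the barrier, counted from the separated molecules, by 11.3 kcal/mol. For the last entry on the board the calculation gives a reaction energy of 44.4 kcal/mol in electronic energy between the separate, relaxed molecules of the two sides at ωB97M-V/def2-TZVP//B3LYP-D3(BJ)/def2-SVP in the gas phase.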